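`C/[CH:4]=[CH:9]/[CH:6]=[CH:1]/c1ccccc1.FC[CH:3]=[O:2]`

The bonds to make are C4-C3 and C1-O2, in `C/[CH:4]=[CH:9]/[CH:6]=[CH:1]/c1ccccc1.FC[CH:3]=[O:2]>>C[C@@H:4]1[CH:9]=[CH:6][C@H:1](c2ccccc2)[O:2][C@@H:3]1CF`. Read the structures across: the diene chain runs C4, C9, C6, C1, with a methyl group on C4 and a phenyl group on C1, and the aldehyde brings C3 and O2, with a fluoromethyl group on C3. Every atom on the left ends up in the product. C3-O2 drops to a single bond. C4-C9 drops to a single bond, and so does C6-C1. C9-C6 rises to a double bond. The product holds a new ring of six atoms, C4, C9, C6, C1, O2 and C3, with its one carbon-carbon double bond at C9-C6.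

As drawn, from left to right, this step is a hetero-Diels-Alder reaction of a diene with a heterodienophile.

The saddle point and the minima on both sides were optimised at B3LYP-D3(BJ)/def2-SVP. At the saddle point the reacting atoms form a ring of six atoms, in the endo shape. Two questions come up before anyone orders the starting materials. How high is the barrier for this step? And how far does that number differ when the same structures go to other levels?

Unless something else is named, barriers are counted from the separated molecules and given in electronic energy, in the gas phase, at B3LYP-D3(BJ)/def2-SVP. For the climb to the saddle point, the calculation gives a 15.9 kcal/mol barrier at B3LYP-D3(BJ)/def2-SVP in the gas phase, in electronic energy, above the separated molecules. The whole step, from the starting materials to the ring, comes to a -23.3 kcal/mol reaction energy at B3LYP-D3(BJ)/def2-SVP in the gas phase, in electronic energy, between the separate, relaxed molecules of the two sides.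

Take the same basis set with another functional first: PBE0-D3(BJ)/def2-SVP, a single point on those structures. In this calculation the climb comes out as a 14.1 kcal/mol barrier at PBE0-D3(BJ)/def2-SVP//B3LYP-D3(BJ)/def2-SVP in the gas phase, in electronic energy, above the separated molecules. Set beside the starting level, with B3LYP-D3(BJ)/def2-SVP as the reference, PBE0-D3(BJ)/def2-SVP//B3LYP-D3(BJ)/def2-SVP gives a barrier, counted from the separated molecules, that is 1.8 kcal/mol lower, in electronic energy in the gas phase. The whole step stands at a -31.4 kcal/mol reaction energy at PBE0-D3(BJ)/def2-SVP//B3LYP-D3(BJ)/def2-SVP in the gas phase, in electronic energy, between the separate, relaxed molecules of the two sides.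

Next comes a change of basis set: PBE0-D3(BJ)/def2-TZVP, again a single point on the same structures. Here the saddle point costs a 17.6 kcal/mol barrier at PBE0-D3(BJ)/def2-TZVP//B3LYP-D3(BJ)/def2-SVP in the gas phase, in electronic energy, above the separated molecules. With B3LYP-D3(BJ)/def2-SVP as the reference, PBE0-D3(BJ)/def2-TZVP//B3LYP-D3(BJ)/def2-SVP gives a barrier, counted from the separated molecules, that is 1.7 kcal/mol higher, in electronic energy in the gas phase. For the whole step, the computed figure is a -25.2 kcal/mol reaction energy at PBE0-D3(BJ)/def2-TZVP//B3LYP-D3(BJ)/def2-SVP in the gas phase, in electronic energy, between the separate, relaxed molecules of the two sides.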